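`C=CC[N+:9](=[CH2:2])[O-:6].C[C:3]#[C:5]C(F)(F)F`

Take the ring of five atoms at the transition state, the ring in which the bonds change: C2, C3, C5, O6 and N9. Walk around it with me: C2 to C3, C3 to C5, C5 to O6, O6 to N9, and N9 back to C2. Here is the reaction as drawn: `C=CC[N+:9](=[CH2:2])[O-:6].C[C:3]#[C:5]C(F)(F)F>>C=CC[N:9]1[CH2:2][C:3](C)=[C:5](C(F)(F)F)[O:6]1`.

What do you have on the left? One partner, `C=CC[N+:9](=[CH2:2])[O-:6]`, is a nitrone. Its nitrogen, N9, has three neighbours: the allyl group, the methylene carbon C2 through a double bond, and the oxygen O6 through a single bond. As drawn, N9 bears a formal plus charge and O6 a formal minus charge. The other partner, `C[C:3]#[C:5]C(F)(F)F`, is an alkyne. A triple bond joins C3 and C5; C3 carries a methyl group and C5 carries the trifluoromethyl group.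

Which ends meet? Read the product, `C=CC[N:9]1[CH2:2][C:3](C)=[C:5](C(F)(F)F)[O:6]1`. You find C2 joined to C3 and O6 joined to C5. So the methylene end of the nitrone meets the alkyne carbon with the methyl group, and the oxygen meets the alkyne carbon with the trifluoromethyl group. How many new bonds is that? Two: C2-C3 forms and O6-C5 forms, in the same step.

And the old bonds? C2-N9 drops to a single bond, and C3-C5 drops to a double bond. That double bond stands in the product's ring, which has five members, with N9 and O6 still neighbours. C2 keeps its two hydrogens and is now a ring methylene between N9 and C3. In the product, neither N9 nor O6 bears a formal charge. The allyl group stays on N9, and its own double bond is drawn the same on both sides.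

How high is the pass on the way to this ring?

Each number in a solvent rests on single points at the gas-phase geometries, in electronic energy at B3LYP-D3(BJ)/def2-SVP, and is set against the gas phase; the barrier is counted from the complex of the two partners; up to 0.5 kcal/mol counts as about the same. For this step the calculation finds a barrier of 12.3 kcal/mol in the gas phase. In acetonitrile the conductor-like model raises the barrier by 1.6 kcal/mol and SMD raises it by 1.3 kcal/mol. In toluene the conductor-like model raises the barrier by 0.8 kcal/mol and SMD raises it by 0.8 kcal/mol. Acetonitrile leaves the barrier 0.8 kcal/mol above where toluene leaves it, both in the conductor-like model. By charge is meant the IAO charge. The labelled atoms are the methylene carbon C2, the alkyne carbons C3 and C5, the oxygen O6 and the nitrogen N9, and at them C2-C3 and O6-C5 form, C2-N9 drops to a single bond and C3-C5 drops to a double bond. At the transition state the labelled atoms bear 0.30 e less charge, signs aside, than at the reactant end of the path. Of every 100 steps computed alike whose labelled atoms bear over 0.10 e less charge, signs aside, at the transition state, acetonitrile in the conductor-like model lowers the barrier in 31, leaves it about the same in 37 and raises it in 32: this step is one of the 32 with the higher barrier; in SMD acetonitrile raises this step's barrier.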